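`C[C@@H:9]1[N:2]=[N:1][CH2:4][CH:3]=[C:5]1Br>>C/[CH:9]=[C:5](/Br)[CH:3]=[CH2:4].[N:2]#[N:1]`

`C[C@H:9]1[N:2]=[N:1][CH2:4][CH:3]=[C:5]1C(=O)C(F)(F)F>>C/[CH:9]=[C:5](/C(=O)C(F)(F)F)[CH:3]=[CH2:4].[N:2]#[N:1]`

Read from left to right, both reactions drawn here are of one class: each is a retro-Diels-Alder loss of dinitrogen from a 3,6-dihydropyridazine to a diene.

In the bromo member and the trifluoroacetyl member alike, the starting molecule is a six-membered ring holding two neighbouring nitrogens joined by a double bond. Those nitrogens are N1 and N2. N2 is bonded to C9, a ring carbon carrying a methyl group and a hydrogen, and N1 is bonded to C4, a methylene carbon. C3 and C5 share the ring's carbon-carbon double bond, with C3 bonded to C4 and C5 bonded to C9.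

Two bonds break in both reactions: C9-N2 and C4-N1. No bond forms between atoms that start out unbonded. N1-N2 rises to a triple bond, and that pair of atoms leaves as dinitrogen. C5-C3 drops to a single bond, C9-C5 rises to a double bond, and C3-C4 rises to a double bond. The carbons C9, C5, C3 and C4 make up the open-chain diene, the other product.

The one group that changes stands on C5: a bromine atom in the bromo member, a trifluoroacetyl group in the trifluoroacetyl member, attached through its carbonyl carbon. C5 breaks no bond itself and is directly bonded to C9, an atom that loses its bond to N2. The group stays on C5 in the diene.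

Two barriers that lie 1.0 kcal/mol or less apart count as too close to call; the barriers are told in electronic energy, in the gas phase; the zero of both barriers is the reactant at its lowest located minimum; no structure is optimised anew for either level: the geometries are those of B3LYP-D3(BJ)/def2-SVP.

The barriers at B3LYP/def2-SVP are 13.1 kcal/mol for the bromo member and 11.0 kcal/mol for the trifluoroacetyl member; the trifluoroacetyl member's is the lower by 2.1 kcal/mol.

For the bromo member the barrier at B3LYP-D3(BJ)/def2-SVP is 13.1 kcal/mol, for the trifluoroacetyl member it is 10.7 kcal/mol; the gap is 2.4 kcal/mol, and the lower barrier is the trifluoroacetyl member's.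

Going from B3LYP/def2-SVP to B3LYP-D3(BJ)/def2-SVP, the barrier of the bromo member moves by 0.0 kcal/mol, that of the trifluoroacetyl member by -0.3 kcal/mol; taken as the trifluoroacetyl member's barrier less the bromo member's, the gap is -2.1 kcal/mol at B3LYP/def2-SVP and -2.4 kcal/mol at B3LYP-D3(BJ)/def2-SVP, a move of 0.3 kcal/mol.

For the 315 pairs counted in this class, which 253 reactions make up, by size, the median move is 0.4 kcal/mol for a barrier and 0.3 kcal/mol for a gap, and eight gaps of ten move by 0.8 kcal/mol or less; the order that is called at B3LYP/def2-SVP, in 159 pairs, stands at B3LYP-D3(BJ)/def2-SVP in 128, is turned round in 1 and is too close to call in 30; the count holds this pair too.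

With a further pair of the class in view, the gap at B3LYP-D3(BJ)/def2-SVP is estimated as the gap at B3LYP/def2-SVP, plus or minus 0.8 kcal/mol in eight cases of ten; a barrier by itself moves by 0.4 kcal/mol in the median, more than a gap (0.3 kcal/mol) but less than twice as far; the 0.8 kcal/mol comes from the spread of the gaps' moves and holds nothing of the error of either level.

The gap of this pair moves by 0.3 kcal/mol, which lies within the 0.8 kcal/mol of eight in ten; the trifluoroacetyl member has the lower barrier at B3LYP/def2-SVP and at B3LYP-D3(BJ)/def2-SVP alike: the order holds.

How often such an estimate holds was counted on some computed cases of the class; for further cases it may hold less often.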